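Note to self: read the groups at the reacting atoms straight off the drawing: `C[C:8]1=[C:1](c2ccco2)[C@H:6]2CC[C@@H:4]1[C:9]2=[O:3]>>C[C:8]1=[CH:4]CC[CH:6]=[C:1]1c1ccco1.[C-:9]#[O+:3]`. The step drawn here, read from left to right, is a cheletropic loss of carbon monoxide from a cyclic ketone to a diene. C9 bears O3 and is bonded to C4 and C6, forming the one-atom bridge of a bicyclic ketone. C4 and C6 are the bridgeheads, each carrying one hydrogen. Two methylene carbons link them on one side. On the other side, C4 is bonded to C8 and C6 to C1, with a double bond between C1 and C8. C8 bears a methyl group, and C1 bears a furan ring through the carbon next to the furan oxygen. Two bonds break, C6-C9 and C4-C9, and no new bond forms between atoms. C6-C1 rises to a double bond, C8-C4 rises to a double bond, and C1-C8 drops to a single bond. C9-O3 is drawn double in the ketone and triple in carbon monoxide, with a formal negative charge on C9 and a formal positive charge on O3. The diene is a six-membered ring of C4, C8, C1, C6 and the two methylene carbons. Each barrier stands above the reactant at its lowest located minimum; one level serves throughout, B3LYP-D3(BJ)/def2-SVP, and the energies are electronic; no structure was relaxed in a solvent model: each such model acts on the gas-phase geometries as they are. In a conductor-like polarizable continuum model of acetonitrile this step's barrier is 39.6 kcal/mol; in the SMD (solvation model based on density) continuum model of acetonitrile it is 40.6 kcal/mol, and the shift is +1.0 kcal/mol. With 453 steps of this class counted, eight of ten shifts lie from +1.0 kcal/mol to +2.1 kcal/mol, around a median of +1.3 kcal/mol; this step, itself counted, lies at the lower edge of that span. As for a further step of this class, its barrier in the conductor-like model of acetonitrile plus 1.3 kcal/mol stands for the one in the SMD model of acetonitrile, the margin being 0.8 kcal/mol, the farthest that the span runs from its median; that margin is on the change of model alone; with 0.8 kcal/mol of margin on 1.3 kcal/mol, eight cases of ten share the sign of the shift, while its size runs from +1.0 kcal/mol to +2.1 kcal/mol. For the step at hand, 39.6 kcal/mol plus 1.3 kcal/mol gives 40.9 kcal/mol; computed in the SMD model of acetonitrile, the barrier is 40.6 kcal/mol, a distance of 0.3 kcal/mol, inside the margin; the barrier in the conductor-like model of acetonitrile, left as it is, lies 1.0 kcal/mol from the value computed in the SMD model of acetonitrile.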